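`C=C[C:6]#[N+:8][O-:5].C[N:4]=[CH2:2]`

What does one vinyl group on C6 do to the barrier of this ring closure, and where in the transition state does it leave a trace?

Notes to self. The vinyl member as drawn: `C=C[C:6]#[N+:8][O-:5].C[N:4]=[CH2:2]>>C=C[C:6]1=[N:8][O:5][CH2:2][N:4]1C`. The three-atom partner is `C=C[C:6]#[N+:8][O-:5]`, and it meets `[CH2:2]=[N:4]C`. The comparison member swaps in `[CH:6]#[N+:8][O-:5]` against that same molecule, and everything else stays put. The products are `C=C[C:6]1=[N:8][O:5][CH2:2][N:4]1C` and `C[N:4]1[CH:6]=[N:8][O:5][CH2:2]1`. Reading the labels: C6 and N4 join, O5 and C2 join, and the ring that closes has five atoms, running C6, N8, O5, C2, N4. N4-C2 drops to a single bond and C6-N8 drops from a triple to a double bond in the same step.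

The change sits right on a reacting atom: C6 carries the vinyl group in one member and a hydrogen in the other, and C6 gains a bond. O5 gains the other new bond, at the opposite end of the chain through N8. So the questions are these. Does the group shift the barrier at all? Does it show up at C6-N4, the bond on its own atom? Or at O5-C2, at the other end of the chain?

The barrier comes next. Unless something else is named, an energy here is an electronic energy at ωB97M-V/def2-TZVP on geometries from B3LYP-D3(BJ)/def2-SVP in the gas phase and a barrier is counted from the separated molecules. As for the swap on C6, going from the hydrogen member to the vinyl member lowers the barrier in electronic energy above the separated molecules at ωB97M-V/def2-TZVP//B3LYP-D3(BJ)/def2-SVP in the gas phase by 3.7 kcal/mol, from 13.5 kcal/mol to 9.8 kcal/mol.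

Now the saddle points. By bond order is meant the Wiberg bond order in the IAO basis, at B3LYP-D3(BJ)/def2-SVP. The transition state is early in both members. C6-N4 is the bond to ask about to begin with, the one on the carbon that carries the change. How long is it, and how far has it come? The hydrogen member's optimised structure shows C6-N4 at 2.01 Å and O5-C2 at 2.51 Å at the transition state of the hydrogen member; the vinyl member's shows C6-N4 at 2.04 Å and O5-C2 at 2.45 Å at the transition state of the vinyl member. Setting the two side by side, the two members are about the same in the C6-N4 distance, the share of its change in bond order that C6-N4 has made and the share of its change in bond order that O5-C2 has made, all at the transition state.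

Next, O5-C2, at the other end of the chain from the group: how long is it in each member? O5-C2 at the transition state of the vinyl member, 2.45 Å, is shorter than that bond at the transition state of the hydrogen member, 2.51 Å.

Where does the step end? Both members close to the ring drawn above, and the calculation has the reaction energy in electronic energy between the separate, relaxed molecules of the two sides at ωB97M-V/def2-TZVP//B3LYP-D3(BJ)/def2-SVP in the gas phase for the hydrogen member, -45.0 kcal/mol, and that for the vinyl member, -44.0 kcal/mol, are about the same.

And the barrier against the O5-C2 distance at the transition state?

In this pair the lower barrier in electronic energy above the separated molecules at ωB97M-V/def2-TZVP//B3LYP-D3(BJ)/def2-SVP in the gas phase goes with the shorter O5-C2 distance at the transition state.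

One last look at the barriers. The barrier in electronic energy above the separated molecules at B3LYP-D3(BJ)/def2-SVP in the gas phase for the vinyl member, 5.5 kcal/mol, is lower than that for the hydrogen member, 9.5 kcal/mol.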